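The forecaster in this case had the drawn reaction, `C[CH2:8][OH:4].FC(F)(F)Oc1cccc([CH:6]=[O:2])c1>>C[CH:8]=[O:4].FC(F)(F)Oc1cccc([CH2:6][OH:2])c1`, together with the bonds that change, the level and the medium, and it had no number of the calculation. As drawn, from left to right, this step is an uncatalysed transfer of two hydrogens from an alcohol to a carbonyl group. Partner A is `C[CH2:8][OH:4]`, which bears H8, O4, C8 and H4, and partner B is `[O:2]=[CH:6]c1cccc(OC(F)(F)F)c1`, which bears O2 and C6. In partner A, C8 carries H8 and O4, and O4 carries H4. In partner B, C6 is doubly bonded to O2 and stands on a benzene ring, with the trifluoromethoxy group meta to it. As drawn, H8 goes from C8 to C6 and H4 goes from O4 to O2. H8-C6 and H4-O2 form, while H8-C8 and O4-H4 break. C8-O4 rises to a double bond, and C6-O2 drops to a single bond.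

The forecaster judged this transfer to be demanding with no Lewis acid at hand. It reasoned that the bare aldehyde would be a poor hydride acceptor and the neutral alcohol a poor hydride donor. The forecaster expected the trifluoromethoxy group to make C6 somewhat more electrophilic, and it thought the effect through the meta position would be modest. The forecaster guessed a figure for the barrier above the complex of the two partners on these considerations. It reasoned that the step would be close to thermoneutral and mildly uphill. The forecaster concluded that the transition state should be central, with H8 roughly midway between C6 and C8. Both distances to H8 should be stretched well beyond a normal bond. The forecaster expected H8-C6 to be marginally longer than H8-C8 because the step should be slightly uphill, but this mistakenly reverses the Hammond postulate, by which an uphill step favours a later transition state and a shorter forming bond.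

The calculation locates a saddle point with a single imaginary frequency of 1498i cm-1. The path starts from H8-C8 measuring 1.11 Å at the reactant end of the path and O4-H4 measuring 0.97 Å. For the bond that H8 forms to C6, the optimised saddle point has H8-C6 measuring 1.35 Å at the transition state. The forecast of 1.38 Å for H8-C6 proved 0.03 Å too long, which counts as a hit. The computed structure also has H8-C8 measuring 1.35 Å, and the forecast of 1.36 Å for H8-C8 proved 0.01 Å too long, which counts as a hit. For H4, the saddle point has H4-O2 measuring 1.18 Å and O4-H4 measuring 1.21 Å. The path ends with H8-C6 measuring 1.11 Å at the product end of the path and H4-O2 measuring 0.98 Å.

How far each bond has come is a matter of bond orders, and by bond order is meant the Wiberg bond order in the IAO basis, by charge the IAO charge, at B3LYP-D3(BJ)/def2-SVP. The bond order of H8-C6 at the transition state, 0.46, and that of H4-O2, 0.45, are about the same, and the bond order of H8-C8 at the transition state, 0.45, and that of O4-H4, 0.42, are about the same. The two bonds between carbon and oxygen appear with a C8-O4 bond order of 1.32 at the transition state and a C6-O2 bond order of 1.29. Partner A has given up 0.23 e of charge at the transition state, and partner B has taken up 0.23 e of charge at the transition state. The four forming and breaking bonds have made 52% of their change in bond order on average at the transition state, and the saddle point has a synchronicity of 0.99 at the transition state. At the transition state, H8-C6, H4-O2, H8-C8 and O4-H4 are about equally far along. Along the path the bonds change in one stage. The blind forecast that the transition state would be central holds: the saddle point is central.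

The energies come next. Here the level is B3LYP-D3(BJ)/def2-TZVP//B3LYP-D3(BJ)/def2-SVP in the gas phase, energies are told in electronic energy with zero-point energy and a barrier is measured from the complex of the two partners, save where something else is named. Between the two ends, the calculation arrives at a reaction energy that comes to 2.3 kcal/mol in electronic energy with zero-point energy between the minima at the two ends of the path at B3LYP-D3(BJ)/def2-TZVP//B3LYP-D3(BJ)/def2-SVP in the gas phase. Two continuum treatments bear on the climb. At B3LYP-D3(BJ)/def2-SVP, in electronic energy, the SMD (solvation model based on density) continuum model of acetonitrile in place of the gas phase lowers the barrier, counted from the complex of the two partners, by 1.5 kcal/mol. At B3LYP-D3(BJ)/def2-SVP, in electronic energy, the SMD (solvation model based on density) continuum model of toluene in place of the gas phase moves the barrier, counted from the complex of the two partners, by 0.9 kcal/mol: the two values count as about the same. The climb itself remains to be stated. The barrier in electronic energy with zero-point energy above the complex of the two partners in the gas phase, always with the saddle point and the minima on both sides as optimised at B3LYP-D3(BJ)/def2-SVP, comes to 28.0 kcal/mol at B3LYP-D3(BJ)/def2-SVP, 24.7 kcal/mol at PBE0-D3(BJ)/def2-SVP, 30.4 kcal/mol at ωB97X-D/def2-SVP, 30.4 kcal/mol at ωB97X-D/def2-TZVP and 28.3 kcal/mol at B3LYP-D3(BJ)/def2-TZVP. The blind forecast of 35.0 kcal/mol for the barrier in electronic energy with zero-point energy above the complex of the two partners at B3LYP-D3(BJ)/def2-TZVP//B3LYP-D3(BJ)/def2-SVP in the gas phase proved 6.7 kcal/mol too high.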